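`[H]/[O+:6]=[C-:5]/[C:9](=C)/[C:2](N)=N/C`

Bond to make, C2-C5; bond to break, C2-C9; the reaction that holds them is `[H]/[O+:6]=[C-:5]/[C:9](=C)/[C:2](N)=N/C>>C=[C:9]=[C:5]([OH:6])/[C:2](N)=N/C`. What changes in this step is this: a carbon-carbon bond forms, a carbon-carbon bond breaks, a carbon-carbon single bond becomes a double bond and a carbon-oxygen double bond becomes a single bond; the class of this step holds steps that start from one molecule, taken from a public data set and computed anew, that share one pattern of such changes with it. The class takes in which changing bonds share an atom and leaves out all else in a structure; in size the members go up to 10 non-hydrogen atoms. The reactant is one open-chain molecule, and its backbone runs C5, C9, C2, with O6 on the C5 end. O6 bears one hydrogen and a formal positive charge, and it is double-bonded to C5. C5 bears a formal negative charge and has two neighbours, O6 and C9, with no hydrogen on it. C9 is the branch point: it holds C5, C2 and a methylene group, the last by a double bond. C2 is the carbon of an amidine: it bears an amino group and a double bond to a nitrogen that carries a methyl group. In the step the amidine carbon swaps its point of attachment: C2-C9 breaks and C2-C5 forms. C5-O6 drops to a single bond and C5-C9 rises to a double bond. At the saddle point C2, C5 and C9 make up a three-membered ring, with O6 outside it. The product is an uncharged allene: C9 now stands between two double bonds, to C5 and to the methylene carbon, and C5 bears a hydroxyl group and C2. Electronic energies in the gas phase, barriers from the minimum at the reactant end of the path; both levels on geometries from B3LYP-D3(BJ)/def2-SVP. Between B3LYP/def2-SVP and B3LYP-D3(BJ)/def2-SVP this step's barrier moves by +0.4 kcal/mol: from 27.7 kcal/mol to 28.1 kcal/mol. The class's own record, 62 steps computed alike: a median move of +0.1 kcal/mol, eight of ten from -0.1 kcal/mol to +0.5 kcal/mol: this step lies inside that span. In the median the class hardly moves, by +0.1 kcal/mol: what matters is the allowance; what carries over to a next step computed alike is the barrier at B3LYP/def2-SVP plus the class's median, with an allowance of 0.4 kcal/mol, as an estimate of the barrier at B3LYP-D3(BJ)/def2-SVP: it held in eight of ten or more of these steps. This step's own two misses: 0.4 kcal/mol with nothing added, 0.3 kcal/mol with the median added (27.8 kcal/mol against 28.1 kcal/mol); the second is within the allowance. The 62 steps counted include this step.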